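For the step `C=[C:9]=[N:6]C[C:4](=O)[CH:2](C)C>>C=[C:9]([N:6]1C[C:4]1=O)[CH:2](C)C`, how high is the barrier, and what kind of transition state does the step have, by its position between the two sides? The level is B3LYP-D3/TZVP in the gas phase and the energies are given in electronic energy, unless something else is named; a barrier is counted from the reactant as the data set optimised it on its own. Bond orders and charges are ours, at B3LYP-D3(BJ)/def2-SVP on the geometries of the RGD1 data set; the energies are that set's own, at B3LYP-D3/TZVP; the set assigned the saddle point to this reaction with a trained classifier, and it reports no path followed from it at a DFT level.

The solution begins with the drawn structures. The reactant `C=[C:9]=[N:6]C[C:4](=O)[CH:2](C)C` holds a ketenimine unit, whose central carbon is C9 and whose nitrogen is N6, joined by one methylene group to the carbonyl carbon C4. C4 in turn bears the isopropyl carbon C2. In the product `C=[C:9]([CH:2](C)C)[N:6]1C[C:4]1=O`, N6, the methylene carbon and C4 make up a ring of three atoms that keeps the carbonyl oxygen on C4, and the isopropyl group sits on C9. Three bonds are therefore at stake. C2-C4 breaks. C2-C9 forms. C4-N6 forms and closes the small ring. The double bond drawn between N6 and C9 in the reactant is drawn single in the product. The four reacting atoms C2, C4, N6 and C9 form a ring of four atoms at the transition state.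

What would one expect from this alone? The forecaster reasoned that an alkyl shift inside so small a cyclic array would have poor orbital alignment. It reasoned that the three-membered product ring should lie well above the reactant, so that the transition state should be late and the barrier high. The forecaster thought that the two methyl groups on the migrating carbon would ease the cleavage slightly. At such a saddle point the new bond to C9 was expected to be advanced but incomplete, and the ring-closing bond to nitrogen was expected to be closer to its final length.

Now the energies. The calculation gives a barrier of 78.5 kcal/mol in electronic energy at B3LYP-D3/TZVP in the gas phase (above the reactant as the data set optimised it on its own). On the barrier: the blind forecast of 58.0 kcal/mol for the barrier in electronic energy at B3LYP-D3/TZVP in the gas phase (above the reactant as the data set optimised it on its own) lies 20.5 kcal/mol under the calculated value. For the balance between the two sides the calculation gives an 11.6 kcal/mol reaction energy in electronic energy at B3LYP-D3/TZVP in the gas phase (between the molecules of the two sides, each as the data set optimised it on its own). The way back has a reverse barrier in electronic energy at B3LYP-D3/TZVP in the gas phase (above the product as the data set optimised it on its own) that comes to 66.9 kcal/mol.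

Next the geometry of the saddle point, where the calculation gives C2-C9 at 1.90 Å and C4-N6 at 2.47 Å and C2-C4 at 2.27 Å at the transition state. On the carbon-carbon contact: the forecast of 2.15 Å for C2-C9 is 0.25 Å longer than the calculated value. On the ring closure: the forecast of 1.85 Å for C4-N6 is 0.62 Å shorter than the calculated value.

How far has each bond changed at the saddle point? For what follows, the charges are IAO charges and the bond orders are of Wiberg's kind, in the IAO basis, at B3LYP-D3(BJ)/def2-SVP on the data set's geometries. The breaking bond shows a bond order of 0.28 for C2-C4 at the transition state, and C2-C4 has made 71% of its change in bond order. For the two forming bonds, the bond order of C4-N6 at the transition state, 0.19, is smaller than that of C2-C9, 0.58. In shares of the change, C2-C9 has made 59% of its change in bond order at the transition state, and C4-N6 has made 15% of its change in bond order. Set against the breaking bond, at the transition state, C2-C4 is further along than C4-N6. The bond between nitrogen and the cumulene carbon shows a bond order of 1.45 for N6-C9 at the transition state. The charges there give C4 with a charge of 0.33 e and N6 with a charge of -0.33 e.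

What remains is the position of the saddle point between the two sides. Over the changing bonds, the three forming and breaking bonds have made 48% of their change in bond order on average, and the calculation gives a synchronicity of 0.65 at the transition state. On the position: this is a central transition state. By that average, it lies earlier than the late one that the forecaster expected.

The answer: a barrier of 78.5 kcal/mol in electronic energy at B3LYP-D3/TZVP in the gas phase (above the reactant as the data set optimised it on its own); a central transition state.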